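`CC(C)(C)O[C@@H:6]1[CH2:3][C:8](C(F)(F)F)=[N:2]1>>CC(C)(C)O/[CH:6]=[N:2]/[C:8](C(F)(F)F)=[CH2:3]`

`CCC(=O)[C@H:6]1[CH2:3][C:8](C(F)(F)F)=[N:2]1>>CCC(=O)/[CH:6]=[N:2]/[C:8](C(F)(F)F)=[CH2:3]`

The pair shown is made of two reactions of a single class: from left to right as drawn, a four-electron ring opening of a 1-azetine each time.

The single change between the two reactions is the group on C6: the tert-butoxy member has a tert-butoxy group there, bound through its oxygen atom, and the propanoyl member has a propanoyl group, bound through its carbonyl carbon. On the left-hand side of each reaction stands a four-membered ring of C6, C3, C8 and N2. In this ring C6 carries the varied group and one hydrogen, C3 is a methylene carbon, and C8 carries a trifluoromethyl group and is double-bonded to N2. On the right-hand side of each reaction stands an open chain in which N2 links C6 and C8, and C3 is a methylene end on C8. The bond changes are the same for both members. C3-C6 breaks, and the ring is gone. N2-C6 rises to a double bond. C3-C8 rises to a double bond. C8-N2 drops to a single bond. The varied group stands on C6 on both sides, directly on an atom whose bonds change. On the left-hand side, C6 is bonded to both C3 and N2; on the right-hand side, N2 is its one neighbour in the chain.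

Which member has the lower, that is the more negative, reaction energy is said only for differences above 1.0 kcal/mol; reactants and products keep their gas-phase structures, and the solvent model is applied to these in a single-point calculation; for both members the reaction energy is taken between the reactant and the product, each at its lowest located minimum, right-hand side less left-hand side; the level B3LYP-D3(BJ)/def2-SVP and electronic energy are common to the four reaction energies.

In the gas phase the reaction energy of the tert-butoxy member is -20.9 kcal/mol and that of the propanoyl member -10.0 kcal/mol: a difference of 10.9 kcal/mol, and the tert-butoxy member lies lower.

The tert-butoxy member has a reaction energy of -19.5 kcal/mol in a conductor-like polarizable continuum model of acetonitrile, the propanoyl member one of -8.6 kcal/mol; the difference comes to 10.9 kcal/mol, and the lower value belongs to the tert-butoxy member.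

Subtracting the tert-butoxy member's reaction energy from the propanoyl member's gives the energy of a formal exchange: the propanoyl member's reaction forwards, the tert-butoxy member's backwards.

The tert-butoxy member's reaction energy shifts by +1.4 kcal/mol between the gas phase and the conductor-like model of acetonitrile; the propanoyl member's shifts by +1.4 kcal/mol; the difference is +10.9 kcal/mol both times: unchanged to the tenth.

For 313 pairs from 264 reactions of the class, a reaction energy shifts by 0.9 kcal/mol in the median, a difference by 0.4 kcal/mol (sizes only); eight in ten differences change by 0.8 kcal/mol at most; ranking is possible in the gas phase for 232 pairs: in the conductor-like model of acetonitrile the ranking comes out the same in 218, opposite in none, too close to call in 14; this pair was itself counted.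

In the case of one more pair from this class, no correction is applied: the difference in the gas phase is taken over in the conductor-like model of acetonitrile, and eight times out of ten that misses by 0.8 kcal/mol or less; of the 232 ranked pairs the ranking survives in 218; the 0.4 kcal/mol of a difference compares with 0.9 kcal/mol for a reaction energy on its own: at least double; what is measured is the change of medium, not the error of the continuum model.

In this pair the difference is the same to the tenth at both settings, within the rule's 0.8 kcal/mol; the ranking is the same both times: the tert-butoxy member lies lower in the gas phase and in the conductor-like model of acetonitrile.

How often such an estimate holds was counted on some computed cases of the class; for further cases it may hold less often.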